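`FC(F)(F)[C:1]1=[C:4](c2ccoc2)[C@@H:8]2CC[C@H:2]1[C:7]2=[O:6]>>[O+:6]#[C-:7].FC(F)(F)[C:1]1=[CH:2]CC[CH:8]=[C:4]1c1ccoc1`

`Fc1cccc([C:4]2=[C:1](C(F)(F)F)[C@@H:2]3CC[C@H:8]2[C:7]3=[O:6])c1>>[O+:6]#[C-:7].Fc1cccc([C:4]2=[CH:8]CC[CH:2]=[C:1]2C(F)(F)F)c1`

Taken from left to right as drawn, the one reaction is a cheletropic loss of carbon monoxide from a cyclic ketone to a diene and so is the other.

One group is changed between the two structures: the 3-furyl member has a 3-furyl group on C4, and the 3-fluorophenyl member has a 3-fluorophenyl group there. Everything else I say about the drawings applies to both members. On the left-hand side of each reaction stands one molecule, a bridged ketone: a six-membered ring with two opposite ring carbons spanned by a single carbonyl carbon. On the right-hand side stand two molecules: carbon monoxide and a six-membered ring with two carbon-carbon double bonds. The carbonyl carbon is C7, its oxygen is O6, and the bridgehead carbons it joins are C8 and C2. C8-C7 breaks, and C2-C7 breaks. That frees C7 and O6 as carbon monoxide, where C7-O6 is drawn as a triple bond in place of the double bond of the ketone. In the ring, C8-C4 rises to a double bond and C1-C2 rises to a double bond. C4-C1, the double bond of the left-hand side, drops to a single bond. The changed group sits on C4 on both sides of the arrow. That places it directly on an atom whose bonds change: its ring double bond runs to C1 on the left-hand side and to C8 on the right-hand side. C4 is also next to C8, one end of a bond that breaks, and C7 lies one atom further off.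

The four numbers rest on the structures optimised at B3LYP-D3(BJ)/def2-SVP, on which the harmonic frequencies are computed at the same level; which member has the lower, that is the more negative, reaction energy is said only for differences above 1.0 kcal/mol; the four reaction energies are computed at B3LYP-D3(BJ)/def2-SVP for the gas phase; a reaction energy is, for both members, the difference between the separate, relaxed molecules of the two sides, left-hand side subtracted from right-hand side; the conditions behind a free energy are an ideal gas at 1 atm for each molecule, and 298.15 K; where one molecule becomes two, vibration is traded for the free motion of a further molecule, and the entropy so gained puts the reaction energy in free energy below the electronic one.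

The 3-furyl member's reaction energy in electronic energy amounts to 13.9 kcal/mol, the 3-fluorophenyl member's to 12.6 kcal/mol; the 3-fluorophenyl member's reaction energy is the lower of the two, by 1.3 kcal/mol.

In free energy the reaction energy of the 3-furyl member is -0.6 kcal/mol and that of the 3-fluorophenyl member -2.6 kcal/mol: the 3-fluorophenyl member is lower in reaction energy by 2.0 kcal/mol.

The difference, the 3-fluorophenyl member's reaction energy less the 3-furyl member's, is itself a reaction energy: that of a formal exchange, the 3-fluorophenyl member's reaction run forwards and the 3-furyl member's run backwards.

On going from electronic energy to free energy the reaction energy of the 3-furyl member shifts by -14.5 kcal/mol, the one of the 3-fluorophenyl member by -15.2 kcal/mol; the difference was -1.3 kcal/mol and becomes -2.0 kcal/mol: a change of 0.7 kcal/mol.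

Within the class (320 counted pairs from 264 reactions), one reaction energy shifts by 14.8 kcal/mol and a pair's difference by 0.3 kcal/mol (median sizes); in eight pairs out of ten the difference changes by 0.7 kcal/mol at most; of 192 pairs with a lower member in electronic energy, that member is still the lower in free energy in 163, the other one in none, and the call is too close in 29; this pair was itself counted.

Given a further pair from this class, the difference in free energy can be put equal to the one in electronic energy, a rule that is off by 0.7 kcal/mol or less eight times out of ten; the lower member stays the lower in 163 of 192 pairs that can be ranked; for a single reaction energy the median shift is 14.8 kcal/mol, two times the difference's 0.3 kcal/mol or more; agreement between the two settings is counted; the accuracy of the harmonic treatment is a separate matter.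

In this pair the difference changes by 0.7 kcal/mol, within the rule's 0.7 kcal/mol; the ranking is the same both times: the 3-fluorophenyl member lies lower in electronic energy and in free energy.

How often such an estimate holds was counted on some computed cases of the class; for further cases it may hold less often.

B3LYP-D3(BJ)/def2-SVP puts the electronic reaction energies too high: on the same geometries ωB97M-V/def2-TZVP gives +9.8 kcal/mol for the 3-furyl member and +8.1 kcal/mol for the 3-fluorophenyl member.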